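`Cl[c:6]1o[cH:5][cH:7][cH:9]1.O=C1C=C(F)C(=O)[CH:2]=[CH:4]1`

Two bonds have to be made: C6-C4 forms and C5-C2 forms. None is broken outright. The partners are `Cl[c:6]1[cH:9][cH:7][cH:5]o1`, a ring of five atoms whose C6 carries the chlorine and is joined through oxygen to C5, and `O=C1[CH:4]=[CH:2]C(=O)C(F)=C1`, a ring of six atoms with two carbonyl groups, a fluorine on one of its carbon-carbon double bonds, and C2 and C4 on the other one.

What becomes of the bonds in between? C6-C9 drops to a single bond, C7-C5 drops to a single bond and C4-C2 drops to a single bond, while C9-C7 rises to a double bond. The labelled reaction is `Cl[c:6]1o[cH:5][cH:7][cH:9]1.O=C1C=C(F)C(=O)[CH:2]=[CH:4]1>>O=C1C=C(F)C(=O)[C@H:2]2[C@H:5]3O[C@:6](Cl)([CH:9]=[CH:7]3)[C@@H:4]12`, and the product `O=C1C(F)=CC(=O)[C@H:4]2[C@@H:2]1[C@@H:5]1[CH:7]=[CH:9][C@@:6]2(Cl)O1` keeps the oxygen as a bridge from C5 to C6.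

What shape does the saddle point have? The reacting atoms C6, C4, C2, C5, C7 and C9 form a ring of six atoms there, and the approach is exo. The saddle point and the minima on both sides were optimised at B3LYP-D3(BJ)/def2-SVP, and every other level is a single point on those geometries.

How high is the barrier, and how does its value depend on the level named with it? A convention is needed beforehand: what follows is electronic energy at B3LYP-D3(BJ)/def2-SVP in the gas phase wherever nothing else is named, with each barrier counted from the separated molecules.

For the climb to this exo saddle point, on the geometries optimised at B3LYP-D3(BJ)/def2-SVP, the saddle point's and those of the minima on both sides, the barrier in electronic energy above the separated molecules in the gas phase comes to 12.4 kcal/mol at B3LYP-D3(BJ)/def2-SVP, 16.7 kcal/mol at B3LYP-D3(BJ)/def2-TZVP and 8.1 kcal/mol at PBE0-D3(BJ)/def2-SVP.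

What does the step give back? At the geometry's own level the calculation finds a reaction energy in electronic energy between the separate, relaxed molecules of the two sides at B3LYP-D3(BJ)/def2-SVP in the gas phase that comes to -7.9 kcal/mol. The same functional with the other basis set yields a reaction energy in electronic energy between the separate, relaxed molecules of the two sides at B3LYP-D3(BJ)/def2-TZVP//B3LYP-D3(BJ)/def2-SVP in the gas phase that comes to -2.8 kcal/mol. The third level has a reaction energy in electronic energy between the separate, relaxed molecules of the two sides at PBE0-D3(BJ)/def2-SVP//B3LYP-D3(BJ)/def2-SVP in the gas phase that comes to -16.9 kcal/mol.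

Which way, and by how much, does each of the other two levels shift the barrier? Set against B3LYP-D3(BJ)/def2-SVP, B3LYP-D3(BJ)/def2-TZVP//B3LYP-D3(BJ)/def2-SVP raises the barrier, counted from the separated molecules, by 4.3 kcal/mol, both in electronic energy in the gas phase. Set against B3LYP-D3(BJ)/def2-SVP, PBE0-D3(BJ)/def2-SVP//B3LYP-D3(BJ)/def2-SVP lowers the barrier, counted from the separated molecules, by 4.3 kcal/mol, both in electronic energy in the gas phase. Outside that comparison, for steps of this kind the more reliable ωB97M-V/def2-TZVP puts the reaction energy about 10 kcal/mol lower than B3LYP-D3(BJ)/def2-TZVP does, which would make it about -13 kcal/mol for this step. ωB97M-V/def2-TZVP also gives this step a barrier of 15.5 kcal/mol.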